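Question: given only the drawn structures of `CC(C)C=O` and `O=CO` and of the product `CC1(C)COC(O)O1`, what can be said of the barrier and of the saddle point, and what does the calculation say to each item?

The forecaster could see the two reactants, the product, the list of bonds that change, the level and the medium. It could see no energy, no length and no bond order. The labelled reaction is `C[CH:5](C)[CH:7]=[O:6].O[CH:3]=[O:2]>>C[C:5]1(C)[O:2][CH:3](O)[O:6][CH2:7]1`. Read off the drawing, C7-H5, C5-O2 and C3-O6 form, and C5-H5 breaks. C3-O2 drops to a single bond, and C7-O6 drops to a single bond. The product holds a five-membered ring with two oxygen atoms in it. C5 bears two methyl groups, and C3 bears a hydroxyl group.

The forecaster reasoned that both reactants are neutral and that nothing catalyses the step. It expected all the electron reorganisation to fall into one cyclic transition state. Breaking a bond between hydrogen and a saturated carbon was expected to be costly. An attack of a carbonyl oxygen on that same carbon should, in the forecaster's view, be costly as well. The forecaster thought that the two methyl groups would steady some positive character on C5 as the hydrogen leaves as a hydride. It reasoned that the hydroxyl group would make C3 a weaker target for O6. The forecaster judged that the two new carbon-oxygen single bonds and the ring would repay little of what is given up. From all this it expected a very costly step. For the geometry, the forecaster pictured both new carbon-oxygen contacts as stretched but engaged. It expected O6 to stand closer to C3 than O2 to C5, and it reasoned that C3 would be the better electrophile and C5 the less accessible carbon. The forecaster assumed the bonds to be roughly midway in their change with the hydrogen in flight, and it guessed a central transition state.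

The RGD1 data set gives the saddle point and the energies: electronic energies at B3LYP-D3/TZVP in the gas phase, each side as the set optimised it, each molecule on its own. Ours, on the set's geometries, are the bond orders (Wiberg, IAO basis) and the IAO charges, at B3LYP-D3(BJ)/def2-SVP. The set assigned the saddle point to this reaction with a trained classifier, and it reports no path followed from it at a DFT level.

At the saddle point the reacting atoms form a ring of six atoms. The contact of the acid's carbonyl oxygen with the tertiary carbon comes out as a C5-O2 distance of 2.30 Å at the transition state. The forecast of 2.05 Å for C5-O2 was 0.25 Å too short. The optimised structure has a C3-O6 distance of 2.19 Å. For this second contact, the forecast of 1.95 Å for C3-O6 was 0.24 Å too short. The moving hydrogen shows a C7-H5 distance of 1.16 Å and a C5-H5 distance of 1.81 Å.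

The bond orders tell how far each bond has come. On the two bonds to hydrogen: C7-H5 has made 77% of its change in bond order, and C5-H5 has made 83% of its change in bond order. For the two bonds to oxygen, C5-O2 has made 17% of its change in bond order, and C3-O6 has made 23% of its change in bond order. Against the forecaster's guess of bonds roughly midway, the bonds to hydrogen are further along and the bonds to oxygen are less advanced. C7-H5 is further along than C5-O2 at the transition state, and at the transition state, C3-O6 is less advanced than C5-H5. The spread among the four is expressed by a synchronicity of 0.60 at the transition state. On average the four forming and breaking bonds stand at 50% of their change in bond order at the transition state. As to the place of the saddle point between the two sides, the blind forecast that the transition state would be central holds: this is a central transition state.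

Now the energies. The two sides differ by a reaction energy of -0.6 kcal/mol. The way back meets a 51.3 kcal/mol reverse barrier above the product. In the forward direction the calculation finds a 50.7 kcal/mol barrier above the separate reactants. On that height: the blind forecast of 62.0 kcal/mol for the barrier was 11.3 kcal/mol too high.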